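I begin with the forecaster, who saw only the drawing: `C[C:2](=O)[O:8]/[CH:7]=[N:1]/c1cccc(C(F)(F)F)c1>>C[C:2](=O)[N:1](c1cccc(C(F)(F)F)c1)[CH:7]=[O:8]`. The forecaster thought of one thing at once: a single carbon, C7, would stand between N1 and O8. The step drawn here, read from left to right, is a Mumm rearrangement.

I read the drawing myself. C2 carries a methyl group and a carbonyl oxygen. On the left C2 is bonded to O8, and O8 is bonded to C7. C7 is double-bonded to N1, and N1 carries the aryl ring with its trifluoromethyl group. On the right N1-C2 forms and O8-C2 breaks. C7-O8 rises to a double bond. C7-N1 drops to a single bond.

Now the forecast, step by step. The forecaster reasoned that N1 must attack C2 through a cyclic arrangement. It pictured C2 bridged by N1 and O8 at once. It thought such a geometry would be constrained, and that this constraint would push the barrier up. The forecaster judged N1 a weak nucleophile. It reasoned that the aryl ring with its trifluoromethyl group should draw electron density from that nitrogen. It thought the acetyl carbonyl moderately electrophilic. The forecaster expected C2 to become roughly tetrahedral, with partial bonds to both heteroatoms. It expected a fairly symmetric saddle point. The forming bond should be somewhat longer than a normal single bond. The breaking bond should be noticeably stretched. The forecaster argued that a strongly favourable overall change should keep the transition state from being late. It argued that the constrained ring should keep it from being distinctly early. The forecaster concluded that the transition state should be central. It concluded that the barrier should come from the constrained ring and the weak nitrogen, set against the favourable overall change.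

Now the calculation. I begin with the new bond. The optimised structures give N1-C2 at 1.43 Å at the product end of the path. I set beside it N1-C2 at 1.94 Å at the transition state. The forecast of 1.90 Å for N1-C2 was 0.04 Å too short, which counts as a hit.

I turn to the old bond. The path opens with O8-C2 at 1.41 Å at the reactant end of the path. Then comes O8-C2 at 1.83 Å at the transition state. The forecast of 1.72 Å for O8-C2 was 0.11 Å too short, which counts as a hit.

How far have the bonds come? I need bond orders for that, and the charges are IAO charges and the bond orders are of Wiberg's kind, in the IAO basis, at B3LYP-D3(BJ)/def2-SVP. The new bond shows a bond order of 0.39 for N1-C2 at the transition state, and the old bond shows a bond order of 0.42 for O8-C2. Around C7 I find a bond order of 1.39 for C7-O8 and a bond order of 1.51 for C7-N1. N1-C2 stands at 37% of its change in bond order, and O8-C2 stands at 56% of its change in bond order. The two forming and breaking bonds have made 46% of their change in bond order on average. The calculation adds a synchronicity of 0.80 at the transition state. The blind forecast that the transition state would be central holds: this is a central transition state.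

Now the energy. Energies are given in electronic energy with zero-point energy at B3LYP-D3(BJ)/def2-TZVP//B3LYP-D3(BJ)/def2-SVP in the gas phase, unless something else is named, and a barrier is counted from the reactant at its lowest located minimum. For the two sides I note a reaction energy in electronic energy with zero-point energy between the separate, relaxed molecules of the two sides at B3LYP-D3(BJ)/def2-TZVP//B3LYP-D3(BJ)/def2-SVP in the gas phase that comes to -10.8 kcal/mol.

I check the surroundings next. One continuum model comes up. Going from the gas phase to a conductor-like polarizable continuum model of toluene at B3LYP-D3(BJ)/def2-SVP, in electronic energy, moves the barrier, counted from the reactant at its lowest located minimum, by 0.1 kcal/mol, which counts as about the same, and going from the gas phase to a conductor-like polarizable continuum model of acetonitrile at B3LYP-D3(BJ)/def2-SVP, in electronic energy, moves the barrier, counted from the reactant at its lowest located minimum, by 0.3 kcal/mol, which counts as about the same. Then the other. Going from the gas phase to the SMD (solvation model based on density) continuum model of toluene at B3LYP-D3(BJ)/def2-SVP, in electronic energy, lowers the barrier, counted from the reactant at its lowest located minimum, by 1.4 kcal/mol, and going from the gas phase to the SMD (solvation model based on density) continuum model of acetonitrile at B3LYP-D3(BJ)/def2-SVP, in electronic energy, lowers the barrier, counted from the reactant at its lowest located minimum, by 1.1 kcal/mol.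

I end on the height of the climb itself. With the saddle point and the minima on both sides kept as optimised at B3LYP-D3(BJ)/def2-SVP, the barrier in electronic energy with zero-point energy above the reactant at its lowest located minimum in the gas phase comes to 21.6 kcal/mol at B3LYP-D3(BJ)/def2-SVP, 21.6 kcal/mol at B3LYP-D3(BJ)/6-31G(d), 26.9 kcal/mol at M06-2X/def2-TZVP, 24.2 kcal/mol at ωB97X-D/def2-TZVP and 21.2 kcal/mol at B3LYP-D3(BJ)/def2-TZVP. The blind forecast of 31.0 kcal/mol for the barrier in electronic energy with zero-point energy above the reactant at its lowest located minimum at B3LYP-D3(BJ)/def2-TZVP//B3LYP-D3(BJ)/def2-SVP in the gas phase was 9.8 kcal/mol too high.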